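`[Pd:2]([C@@H:6]([CH2:5]c1cc(ccc1O)[C@@H](c1ccc(C#N)cc1)n1cncn1)C(=O)OC)([Br:4])<-[P:1](c1ccccc1)(C)C`

The methyl ester on C6, the hydroxyaryl ring on C5 and the tail with its cyanophenyl ring and triazole pass through the step untouched. The step runs as follows.

`[Pd:2]([C@@H:6]([CH2:5]c1cc(ccc1O)[C@@H](c1ccc(C#N)cc1)n1cncn1)C(=O)OC)([Br:4])<-[P:1](c1ccccc1)(C)C>>[PdH:2]<-1(<-[P:1](C)(C)c2ccccc2)(<-[CH:5](c2c(ccc(c2)[C@H](n2cncn2)c2ccc(cc2)C#N)O)=[CH:6]1C(=O)OC)[Br:4]`

The step is the loss of a beta hydrogen from a palladium alkyl to the metal. At the start Pd2 bears dimethylphenylphosphine and bromide. The origin of both energies and geometries is OrbMol v2 (a neural network potential). At the start H5 and C5 are held by Pd2 in an agostic contact, which the drawing omits. By the drawing, Pd2-H5 forms, and C5-H5 breaks; C5 joins Pd2 as part of the bound alkene. At the start C6 stands across Pd2 from P1, at the end the former H5 from Br4; rearranged forms were not computed.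

A blind forecast came first; it had the drawing, the type of step and a note on the start, and no number. The forecaster saw that the held start needed neither a rotation nor the loss of a ligand, leaving only the last transfer of H5, and judged the barrier to be small. Placing H5 roughly opposite the bromide seemed helpful, as that weak partner left room for a strong Pd2-H5 bond and pushed some electron density toward the metal. C5 looked favourable too, being benzylic with a weakened bond to H5, and the electron-rich hydroxyaryl ring seemed able to carry the partial positive charge left there. Against this, the forecaster weighed the ester on C6, which was taken to tighten Pd2-C6 and to make the emerging alkene a poorer donor, while the remote tail was thought to add little strain. The saddle point was pictured as late along the hydrogen coordinate, with Pd2-H5 almost finished and C5-H5 stretched well past its agostic length, as such transfers tended to show much cleavage at the top of a flat profile.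

The calculated geometries come first. C5-H5 runs from 1.21 Å at the start to 1.68 Å at the saddle. The guess for C5-H5 at the saddle point, 1.50 Å, proved 0.18 Å too short. At the transition state Pd2-H5 is 1.57 Å, at the end 1.54 Å. For Pd2-H5 at the transition state the forecast came to 1.60 Å, 0.03 Å too long. At the start Pd2-C5 is 2.29 Å, at the transition state 2.25 Å. Pd2-C6 runs from 2.04 Å through 2.15 Å in the transition structure to 2.28 Å. C6-C5 runs from 1.49 Å at the start to 1.41 Å in the transition structure and to 1.37 Å at the end. Pd2-P1 is 2.35 Å at the start, 2.29 Å at the saddle and 2.24 Å at the end. At the transition state Pd2-Br4 reads 2.48 Å; it is 2.43 Å at the start and 2.52 Å at the end. At the end the two groups on the bound alkene stand on opposite sides of the double bond.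

OrbMol v2 approximates ωB97M-V/def2-TZVPD, and a small network taught at that level on like steps corrected the electronic energies. Zero-point energy is left out of the electronic energies, while a hydrogen moves in this step. Numbers mean gas-phase electronic energy, measured from the starting form. The path passes through a saddle point 2.4 kcal/mol above the start. One starting conformer stands behind the barrier. The forecast of 5.5 kcal/mol for the barrier was 3.1 kcal/mol too high. The end lies at -0.6 kcal/mol against the start, which counts as level. In one direction, forward or back, the barrier lies near the method's error. The remaining steps of the cycle were not computed.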